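Student: How much does the barrier for this loss of nitrogen differ from one level of theory to another?

Tutor: Start with the drawing: `CCC(=O)[C:1]1=[CH:4][CH2:9][N:7]=[N:8][C@@H:3]1C>>CCC(=O)/[C:1]([CH:4]=[CH2:9])=[CH:3]\C.[N:7]#[N:8]`. The reactant holds a six-membered ring. C1 carries the ketone group with its ethyl end and is double-bonded to C4. C3 is bonded to C1 and N8 and carries the methyl group. C9 is a methylene carbon bonded to C4 and N7. Reading from left to right, C9-N7 and C3-N8 break, C9-C4 and C1-C3 each rise to a double bond, C4-C1 drops to a single bond, and N8-N7 rises to a triple bond.

The step drawn here, read from left to right, is a retro-Diels-Alder loss of dinitrogen from a 3,6-dihydropyridazine to a diene.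

The saddle point and the minima on both sides were optimised at B3LYP-D3(BJ)/def2-SVP in the gas phase. Every other level here is a single point on those geometries. How high is the barrier at the geometry's own level, and what does each other level give?

Unless something else is named, an energy here is an electronic energy at B3LYP-D3(BJ)/def2-SVP in the gas phase, and a barrier is counted from the reactant at its lowest located minimum. The calculation finds a barrier in electronic energy above the reactant at its lowest located minimum at B3LYP-D3(BJ)/def2-SVP in the gas phase that comes to 11.6 kcal/mol. For the whole step there is a reaction energy in electronic energy between the separate, relaxed molecules of the two sides at B3LYP-D3(BJ)/def2-SVP in the gas phase that comes to -25.8 kcal/mol.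

A change of functional comes first. The loss of nitrogen now has a barrier in electronic energy above the reactant at its lowest located minimum at B3LYP/def2-SVP//B3LYP-D3(BJ)/def2-SVP in the gas phase that comes to 12.0 kcal/mol. The whole step comes with a reaction energy in electronic energy between the separate, relaxed molecules of the two sides at B3LYP/def2-SVP//B3LYP-D3(BJ)/def2-SVP in the gas phase that comes to -29.9 kcal/mol. Going from B3LYP-D3(BJ)/def2-SVP to B3LYP/def2-SVP//B3LYP-D3(BJ)/def2-SVP, in electronic energy in the gas phase, moves the barrier, counted from the reactant at its lowest located minimum, by 0.3 kcal/mol, which counts as about the same.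

What happens when the basis set is changed? The saddle point then stands at a barrier in electronic energy above the reactant at its lowest located minimum at B3LYP-D3(BJ)/6-31G(d)//B3LYP-D3(BJ)/def2-SVP in the gas phase that comes to 11.0 kcal/mol. For the whole step we get a reaction energy in electronic energy between the separate, relaxed molecules of the two sides at B3LYP-D3(BJ)/6-31G(d)//B3LYP-D3(BJ)/def2-SVP in the gas phase that comes to -24.4 kcal/mol. Going from B3LYP-D3(BJ)/def2-SVP to B3LYP-D3(BJ)/6-31G(d)//B3LYP-D3(BJ)/def2-SVP, in electronic energy in the gas phase, moves the barrier, counted from the reactant at its lowest located minimum, by 0.6 kcal/mol, which counts as about the same.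

Two levels remain, and they share one functional. The first of the pair yields a barrier in electronic energy above the reactant at its lowest located minimum at M06-2X/6-311+G(d,p)//B3LYP-D3(BJ)/def2-SVP in the gas phase that comes to 13.3 kcal/mol. Its figure for the whole step is a reaction energy in electronic energy between the separate, relaxed molecules of the two sides at M06-2X/6-311+G(d,p)//B3LYP-D3(BJ)/def2-SVP in the gas phase that comes to -31.4 kcal/mol. Going from B3LYP-D3(BJ)/def2-SVP to M06-2X/6-311+G(d,p)//B3LYP-D3(BJ)/def2-SVP, in electronic energy in the gas phase, raises the barrier, counted from the reactant at its lowest located minimum, by 1.7 kcal/mol.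

The second of the pair yields a barrier in electronic energy above the reactant at its lowest located minimum at M06-2X/6-31G(d)//B3LYP-D3(BJ)/def2-SVP in the gas phase that comes to 14.3 kcal/mol. Its figure for the whole step is a reaction energy in electronic energy between the separate, relaxed molecules of the two sides at M06-2X/6-31G(d)//B3LYP-D3(BJ)/def2-SVP in the gas phase that comes to -25.7 kcal/mol. Going from B3LYP-D3(BJ)/def2-SVP to M06-2X/6-31G(d)//B3LYP-D3(BJ)/def2-SVP, in electronic energy in the gas phase, raises the barrier, counted from the reactant at its lowest located minimum, by 2.6 kcal/mol.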